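Notes on `[H]/N=[C:2]([O:3]C)/[C:6](C)=[C:1](\C)N>>C[O:3][C:1](C)(N)[C:6](C)=[C:2]=N`: C1-O3 is the bond to make, C2-O3 the bond to break. A carbon-oxygen bond forms, a carbon-oxygen bond breaks, a carbon-carbon single bond becomes a double bond and a carbon-carbon double bond becomes a single bond: this pattern the step shares with the other members of its class, steps that start from one molecule, all from two public data sets, all recomputed at one level. Of a structure only the changing bonds, and which of them have an atom in common, decide on membership; 10 non-hydrogen atoms is the largest member's size.

Now this step, from the drawing. The reactant is one open-chain molecule, with C2, C6 and C1 in a row and a nitrogen at each end of that row. C2 is an imine carbon: it has a double bond to a nitrogen that carries one hydrogen, and it also bears the methoxy group through O3. C6 bears a methyl group and has a double bond to C1. C1 bears a methyl group and an amino group. Along the carbon row, C6-C1 drops to a single bond and C2-C6 rises to a double bond. At the saddle point the reacting atoms C1, C2, C6 and O3 form a ring of four atoms. The product is again one open-chain molecule, and what is new sits at two carbons. C1 now bears O3, a methyl group, the amino group and C6, all through single bonds. C2 now bears no oxygen and has two double bonds, one to C6 and one to its nitrogen.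

The two barriers are taken from the minimum at the reactant end of the path; one level serves throughout, B3LYP-D3(BJ)/def2-SVP in the gas phase, for geometries and harmonic frequencies too; in this class one molecule passes through the saddle point. At absolute zero the vibrations still hold energy, the zero-point energy; its change up to the saddle point corrects the electronic barrier. A correction of -2.8 kcal/mol leads from this step's barrier of 51.2 kcal/mol in electronic energy to 48.4 kcal/mol with zero-point energy. Among 284 steps of this class the correction runs from -3.2 kcal/mol to -1.6 kcal/mol in four cases of five, with -2.5 kcal/mol as its median; the step told here lies inside that range. To estimate a further step of this class, take 2.5 kcal/mol off its electronic barrier and expect to be within 0.9 kcal/mol, as for at least four in five counted steps. 51.2 kcal/mol less 2.5 kcal/mol leaves 48.7 kcal/mol; computed: 48.4 kcal/mol; the gap, 0.3 kcal/mol, lies inside the margin.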